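Note to self, start from the drawing: `C/[N:4]=[N+:3](\C)[N-:1]c1cccc(F)c1.[CH:9]#[CH:8]>>C[N:4]1[N:3](C)[N:1](c2cccc(F)c2)[CH:8]=[CH:9]1`.

Groups on the reacting atoms: N4 carries a methyl group, N3 carries a methyl group of its own, and N1 carries a phenyl ring with a fluorine at the meta position relative to the ring carbon bonded to N1. C8 and C9, the two alkyne carbons, carry one hydrogen each and nothing else. So the two ends of the nitrogen chain differ as drawn, methyl at N4 and the fluorinated aryl group at N1, with N3 and its methyl group between them, while the two ends of the alkyne are the same. Formal charges in the drawing: plus on N3, minus on N1, none on N4, which is doubly bonded to N3. The other partner is the bare alkyne, two carbons joined by a triple bond.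

The step drawn here, read from left to right, is a 1,3-dipolar cycloaddition of an azimine to an alkyne.

Now the atoms, one at a time. N4 and N1 are the ends of the three-nitrogen chain, C9 and C8 the ends of the alkyne, and the drawn product pairs them up: N4-C9 forms and N1-C8 forms, which makes two new bonds, each from a nitrogen end to a carbon. N4-N3 drops to a single bond. C9-C8 is a triple bond in the alkyne and a double bond in the product. Nothing breaks as drawn, and every atom of both partners ends up in the product.

From the nitrogen side: N4 keeps its methyl group and N3, and gains C9; N1 keeps its aryl group and N3, and gains C8; N3 keeps its methyl group and stays between the two. From the carbon side: C8 ends up bonded to N1, C9 and its hydrogen, and C9 to N4, C8 and its hydrogen. The product is a ring of five atoms, in ring order N1, N3, N4, C9, C8, and it is drawn with no formal charges. At the saddle point the reacting atoms N4, N3, N1, C8 and C9 form a ring of five atoms.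

How far a bond has come means the share that it has made of its change in Wiberg bond order between the path's two ends; energies are electronic, at B3LYP-D3(BJ)/def2-SVP, in the gas phase, counted from the complex of the two partners. 17.5 kcal/mol is the barrier, -45.8 kcal/mol the reaction energy. The saddle point in numbers: N4-C9 2.04 Å (bond order 0.39) and N1-C8 2.24 Å (bond order 0.29). There the two forming bonds have come 32% of their way on the mean; in its class, 158 steps computed alike, the median is 30% and eight of ten lie between 28% and 32%: this step lies at the upper edge of that span, within a point of its end. Cut in two at their median reaction energy, -51.5 kcal/mol, these steps stand so: the more downhill half has its saddle points at a median of 29%, the other half at 30%: within a point of each other: in this class the two halves do not part; this step is of the less downhill half. The 87 classes computed alike, cut in three by their median reaction energies: in the most downhill third (-107.9 kcal/mol to -31.5 kcal/mol) the classes' saddle points lie at a median of 27%, in the middle third at 39%, in the third at the uphill end (-9.5 kcal/mol to +39.7 kcal/mol) at 51%; this step's class, at -51.5 kcal/mol, is of the first third; for related steps textbooks know this direction, the more downhill the earlier the saddle point, as the Hammond postulate. On a next step of this step's class allow for 2 points to either side of the class's median: eight of ten or more of its steps lie within that.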